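`[H]/N=[C:2](C)/[C:8](C)=[C:1](/O)[O:7]C`

Methyl groups sit on both C2 and C8 in `[H]/N=[C:2](C)/[C:8](C)=[C:1](/O)[O:7]C>>[H]/N=[C:2](\C)[O:7]C.C[C:8]#[C:1]O`. C2 also bears the imine nitrogen, which is doubly bonded to it and carries one hydrogen, while C1 bears a hydroxyl group and the methoxy oxygen O7.

What changes in this step is this: a carbon-oxygen bond forms, a carbon-carbon bond breaks, a carbon-oxygen bond breaks and a carbon-carbon double bond becomes a triple bond; the class of this step holds steps that start from one molecule, taken from a public data set and computed anew, that share one pattern of such changes with it. The sorting looks at the changing bonds and at which of them share an atom, at nothing beyond in the molecule; the members hold up to 10 non-hydrogen atoms.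

How are the reacting atoms linked in the reactant? They lie along an open chain, uncharged as drawn, with no ring in the molecule. C2 is joined by a single bond to C8, and C8 by a double bond to C1. Three bonds separate O7 from C2 along this chain.

What becomes of O7? It passes from C1 to C2: the C1-O7 bond breaks and the C2-O7 bond forms.

What becomes of the carbon chain? The C8-C2 bond breaks, which splits the reactant into two molecules, and C1-C8 rises to a triple bond.

What shape do the reacting atoms take on the way? At the saddle point, C1, C8, C2 and O7 form a ring of four atoms.

What is new in the products? In `[H]/N=[C:2](\C)[O:7]C`, C2 bears the methoxy group where C8 stood. In `C[C:8]#[C:1]O`, the new triple bond joins C8, which carries its methyl group, to C1, which now carries the hydroxyl group alone.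

The geometries come from B3LYP-D3(BJ)/def2-SVP; the barriers, electronic energies in the gas phase, count from the minimum at the reactant end of the path.

At M06-2X/def2-TZVP this step's barrier is 98.1 kcal/mol, at ωB97M-V/def2-TZVP 95.9 kcal/mol: a move by -2.2 kcal/mol. In its class, 87 steps computed alike, the same change comes to -2.3 kcal/mol in the median and to between -3.5 kcal/mol and -1.5 kcal/mol in eight of ten: this step lies inside that span. The barrier at ωB97M-V/def2-TZVP of a next step computed alike is estimated by its barrier at M06-2X/def2-TZVP with the class's median added, give or take 1.2 kcal/mol: of the steps counted, eight of ten or more bear that out. Taken as it is, this step's barrier at M06-2X/def2-TZVP misses the one at ωB97M-V/def2-TZVP by 2.2 kcal/mol; with the median added the sum reads 95.8 kcal/mol and misses by 0.1 kcal/mol: within the allowance. This step belongs to the 87 steps counted.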